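`C=C/[CH:4]=[N+:1](\C)[CH2-:7].N#CC[CH:3]=[CH2:2]>>C=C[C@@H:4]1[N:1](C)[CH2:7][CH2:2][C@H:3]1CC#N`

`C=C/[CH:4]=[N+:1](\C)[CH2-:7].CO[CH:3]=[CH2:2]>>C=C[C@@H:4]1[N:1](C)[CH2:7][CH2:2][C@H:3]1OC`

The pair shown is made of two reactions of a single class: from left to right as drawn, a 1,3-dipolar cycloaddition of an azomethine ylide to an alkene each time.

The cyanomethyl member and the methoxy member start from one and the same azomethine ylide: C4 is double-bonded to N1 and carries a vinyl group, N1 bears a methyl group and the positive formal charge, and the methylene carbon C7 bears the negative one. The partner on each left-hand side is a terminal alkene, with C3 double-bonded to the methylene carbon C2. Each right-hand side holds a single molecule, built on a five-membered ring of N1, C7, C2, C3 and C4. Two bonds are present there that the left-hand side lacks: C4-C3 and C7-C2. C4-N1 drops to a single bond, C3-C2 drops to a single bond, and the formal charges on N1 and C7 are gone. One group is changed from one member to the other. The cyanomethyl member has a cyanomethyl group on C3, attached through its methylene carbon; the methoxy member has a methoxy group on C3, attached through its oxygen. On both sides of each reaction this group stands directly on C3, an atom whose bonds change; on the right-hand side, C3 is a ring atom bonded to both C4 and C2.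

Lower means further towards the negative; at 1.0 kcal/mol or less apart, two reaction energies are too close to call; one definition serves both members: right-hand side less left-hand side, taken between the separate, relaxed molecules of the two sides; the same structures, those optimised at B3LYP-D3(BJ)/def2-SVP, are used at both levels; the reaction energies compared are electronic ones, for the gas phase.

At B3LYP-D3(BJ)/def2-SVP, -63.6 kcal/mol is computed as the reaction energy of the cyanomethyl member, -57.2 kcal/mol as that of the methoxy member; the two differ by 6.4 kcal/mol, with the cyanomethyl member the lower.

At ωB97M-V/def2-TZVP the reaction energy of the cyanomethyl member is -72.2 kcal/mol and that of the methoxy member -65.9 kcal/mol; the cyanomethyl member's reaction energy is the lower of the two, by 6.3 kcal/mol.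

Run the methoxy member's reaction forwards and the cyanomethyl member's backwards, on paper: the energy of that exchange is the methoxy member's reaction energy less the cyanomethyl member's.

As the level changes, the cyanomethyl member's reaction energy shifts by -8.6 kcal/mol, the methoxy member's by -8.7 kcal/mol; the difference was +6.4 kcal/mol and becomes +6.3 kcal/mol: a change of 0.1 kcal/mol.

The count for this class covers 381 pairs built from 354 reactions: the median shift of a reaction energy is 6.8 kcal/mol in size, the median change of a difference 0.6 kcal/mol; eight in ten differences change by 1.3 kcal/mol or less; a lower member can be named at B3LYP-D3(BJ)/def2-SVP in 298 pairs: at ωB97M-V/def2-TZVP the same member is lower in 265, the other in 1, and the call is too close in 32; this pair was itself counted.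

If the pair is a new one of this class, the difference at B3LYP-D3(BJ)/def2-SVP serves as the estimate at ωB97M-V/def2-TZVP, to within 1.3 kcal/mol eight times out of ten; the ranking is kept in 265 of 298 ranked pairs; for a single reaction energy the median shift is 6.8 kcal/mol, two times the difference's 0.6 kcal/mol or more; whether either level is right in itself, these counts do not say.

In this pair the difference changes by 0.1 kcal/mol, within the rule's 1.3 kcal/mol; the ranking is the same both times: the cyanomethyl member lies lower at B3LYP-D3(BJ)/def2-SVP and at ωB97M-V/def2-TZVP.

How often such an estimate holds was counted on some computed cases of the class; for further cases it may hold less often.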